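Look at `C[CH:9]([N:8](N)[N:7]=O)[CH3:6]>>C/[CH:9]=[N:8]/N.O=[N:7][CH3:6]`: one bond has to be made, C6-N7, and two have to be broken, C9-C6 and N8-N7. What is called its class here: steps of two public data sets, computed anew, whose bonds form, break and change in order between the same elements and in the same pattern as this one's.

What do you have in the reactant? Take `C[CH:9]([CH3:6])[N:8](N)[N:7]=O` and start at N8, the nitrogen in the middle of the molecule. It carries three groups: an amino group, the nitroso nitrogen N7, and the isopropyl carbon C9. N7 has two neighbours as drawn, N8 and a doubly bonded oxygen. C9 bears one hydrogen and two methyl groups; one of these methyl groups has the label C6, and the other has no label. You see no ring anywhere and no formal charge on any atom.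

Now, what must each reacting atom do? C6 parts from C9 and takes N7 as its new partner, with its three hydrogens still on it. N7 parts from N8 and keeps its oxygen. C9 and N8 stay bonded to each other, and each of them parts with one neighbour. How many atoms are involved? Four: C6, N7, N8 and C9, and at the saddle point they form a ring of four atoms. The other methyl group on C9, the amino group on N8 and every hydrogen stay where they are.

What comes out? Two neutral molecules, `C/[CH:9]=[N:8]/N` and `[CH3:6][N:7]=O`. In the hydrazone of acetaldehyde, C9-N8 rises to a double bond; C9 now bears one methyl group and one hydrogen, and N8 bears the amino group. In nitrosomethane, C6-N7 is the new bond, and N7 now bears the methyl group and the oxygen.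

Counted from the minimum at the reactant end of the path: electronic energies, gas phase, geometries from B3LYP-D3(BJ)/def2-SVP throughout. The barrier of this step: 81.5 kcal/mol at M06-2X/def2-TZVP; 81.2 kcal/mol at ωB97M-V/def2-TZVP; the move, -0.3 kcal/mol. Over 48 steps of the class, computed alike, that change has a median of -1.0 kcal/mol; its middle eight tenths run from -1.9 kcal/mol to 0.0 kcal/mol: this step lies inside that span. Add the class's median to a barrier at M06-2X/def2-TZVP: in eight of ten or more of these steps the sum lay within 1.0 kcal/mol of the barrier at ωB97M-V/def2-TZVP; on a next step of the class allow for as much. On this step itself 81.5 kcal/mol with the median added gives 80.5 kcal/mol, 0.7 kcal/mol from the 81.2 kcal/mol at ωB97M-V/def2-TZVP: within that allowance; without the median added the miss is 0.3 kcal/mol; this step is one of the 48 steps counted.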